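`Fc1ccc([C:5]#[N+:7][CH2-:4])cc1.FC[C:8]#[CH:2]>>FC[C:8]1=[CH:2][C:5](c2ccc(F)cc2)=[N:7][CH2:4]1`

`Fc1ccc([C:5]#[N+:7][CH2-:4])cc1.FC(F)C[C:8]#[CH:2]>>Fc1ccc([C:5]2=[N:7][CH2:4][C:8](CC(F)F)=[CH:2]2)cc1`

As drawn, from left to right, either reaction is a 1,3-dipolar cycloaddition of a nitrile ylide to an alkyne.

The single change between the two structures sits on the alkyne. Its carbon C8 carries a methylene carbon, and that methylene carbon bears a fluorine atom in the fluoro member and a difluoromethyl group in the difluoromethyl member. The changed group stands one carbon away from C8, on the atom next to a reacting atom. The other alkyne carbon, C2, is the terminal one and carries a hydrogen. The partner is the same molecule in both members: a nitrile ylide with a para-fluorophenyl ring on C5. C5 is triply bonded to N7, which holds the positive charge, and N7 is bonded to C4, a methylene end with the negative charge. Both reactions make the same two new bonds: C5-C2 forms at one end of the alkyne, and C4-C8 forms at the other. The triple bond C2-C8 becomes a double bond in the product, and the triple bond between C5 and N7 becomes a carbon-nitrogen double bond. No bond breaks outright. Each product is a five-membered ring holding one nitrogen, with the para-fluorophenyl ring on its carbon-nitrogen double bond and the side chain from the alkyne on its carbon-carbon double bond.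

Both levels use one set of geometries, optimised at B3LYP-D3(BJ)/def2-SVP; a barrier means, for both members, the height above the separated molecules; electronic energy and the gas phase apply to every barrier here; at 1.0 kcal/mol or less a gap counts as too close to call. At B3LYP-D3(BJ)/def2-SVP one finds a barrier of 2.9 kcal/mol for the fluoro member and of 5.5 kcal/mol for the difluoromethyl member; between the two lies a gap of 2.6 kcal/mol, the fluoro member being the lower. For the fluoro member the barrier at ωB97M-V/def2-TZVP is 5.9 kcal/mol, for the difluoromethyl member it is 8.2 kcal/mol; between the two lies a gap of 2.3 kcal/mol, the fluoro member being the lower. The barriers move by +3.0 kcal/mol for the fluoro member and by +2.7 kcal/mol for the difluoromethyl member between B3LYP-D3(BJ)/def2-SVP and ωB97M-V/def2-TZVP; the gap between the two, counted as the difluoromethyl member's barrier less the fluoro member's, changes from +2.6 kcal/mol to +2.3 kcal/mol, by 0.3 kcal/mol. Across 242 counted pairs of 245 reactions in this class, barriers move by 2.7 kcal/mol in the median, gaps by 0.4 kcal/mol, each taken without its sign; in eight of ten pairs the gap moves by 0.7 kcal/mol at most; the order that is called at B3LYP-D3(BJ)/def2-SVP, in 167 pairs, stands at ωB97M-V/def2-TZVP in 131, is turned round in none and is too close to call in 36; this pair is among those counted. Where a further pair of the class comes in, the gap at ωB97M-V/def2-TZVP is usually found within 0.7 kcal/mol of the gap at B3LYP-D3(BJ)/def2-SVP; a single barrier is another matter: its median move, 2.7 kcal/mol, is at least twice the gap's, 0.4 kcal/mol; none of these numbers says how accurate either level is. This pair's own move of the gap, 0.3 kcal/mol, lies within the 0.7 kcal/mol that covers eight cases of ten; the order of the two holds, with the fluoro member the lower at B3LYP-D3(BJ)/def2-SVP as at ωB97M-V/def2-TZVP.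

How often such an estimate holds was counted on some computed cases of the class; for further cases it may hold less often.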